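`Fc1cccc([C@H:9]2[CH2:2][C:4](C(F)(F)F)=[N:5]2)c1`

Start with what sits on the reacting atoms. The reactant is drawn with a four-membered ring. Its ring atoms are C9, C2, C4 and N5. C9 carries a fluorophenyl group and one hydrogen. C2 is a methylene with two hydrogens and no other group. C4 carries a trifluoromethyl group and is double bonded to N5, and N5 has no substituent of its own. So the aryl group and the trifluoromethyl group sit on opposite corners of the ring, with C2 and N5 between them.

The step as drawn is `Fc1cccc([C@H:9]2[CH2:2][C:4](C(F)(F)F)=[N:5]2)c1>>Fc1cccc(/[CH:9]=[N:5]\[C:4](C(F)(F)F)=[CH2:2])c1`. As drawn, from left to right, this step is a four-electron ring opening of a 1-azetine.

Lay the two sides next to each other. One bond breaks, C2-C9, the ring bond that joins the methylene to the carbon holding the aryl group. C2-C4 rises to a double bond, N5-C9 rises to a double bond, and C4-N5 drops to a single bond. The result is an open chain that runs C2, C4, N5, C9, with the trifluoromethyl group still on C4 and the aryl group and its hydrogen still on C9. C9 is a stereocentre on the left, and on the right it is part of a double bond. That is all the drawing tells; the cost of cutting the ring needs numbers.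

What follows is electronic energy at B3LYP-D3(BJ)/def2-SVP in the gas phase wherever nothing else is named, with each barrier counted from the minimum at the reactant end of the path. By bond order is meant the Wiberg bond order in the IAO basis, by charge the IAO charge.

Look at C2-C9 in the ring: 3% into the stretch of the path in which the bonds change, the electronic energy at B3LYP-D3(BJ)/def2-SVP in the gas phase stands at 12.2 kcal/mol above the minimum at the reactant end of the path; C2-C9 is 1.74 Å long (bond order 0.91). Where does the transition state lie? The transition state comes at 44% of the stretch of the path in which the bonds change. How long is C2-C9 at that point? 44% into the stretch of the path in which the bonds change, the electronic energy at B3LYP-D3(BJ)/def2-SVP in the gas phase stands at 33.8 kcal/mol above the minimum at the reactant end of the path; C2-C9 is 2.15 Å long (bond order 0.53).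

How high is the barrier to get there? The calculation gives a barrier of 33.8 kcal/mol in electronic energy above the minimum at the reactant end of the path at B3LYP-D3(BJ)/def2-SVP in the gas phase. Beside it stands a barrier of 39.2 kcal/mol in electronic energy above the minimum at the reactant end of the path at ωB97M-V/def2-TZVP//B3LYP-D3(BJ)/def2-SVP in the gas phase. Is this transition state early, central or late? Judged by how far the bond change has come at the transition state, 47% (under 40% early, over 60% late), the transition state is central; the per cent of the stretch says where it lies on the way, which is another measure.

Along the path the bonds change in one stage. Then look at C2-C9 once more: 98% into the stretch of the path in which the bonds change, the electronic energy at B3LYP-D3(BJ)/def2-SVP in the gas phase stands at 6.9 kcal/mol above the minimum at the reactant end of the path; C2-C9 is 2.62 Å long (bond order 0.09). The point at 98% of that stretch is not the path's end: its energy stands 16.0 kcal/mol above the minimum at the product end of the path. The step has a reaction energy of -9.1 kcal/mol in electronic energy between the minima at the two ends of the path at B3LYP-D3(BJ)/def2-SVP in the gas phase.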